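I start with what is drawn. The reaction is `C=C[N:4]=[N+:9]=[N-:5].c1coc([C:2]#[CH:7])c1>>C=C[n:4]1[n:9][n:5][cH:7][c:2]1-c1ccco1`. The azide carries a vinyl group on N4, and the alkyne carries a furyl group on C2, while C7 at the other alkyne end holds a hydrogen. The second azide is `CC(C)[N:4]=[N+:9]=[N-:5]`, with an isopropyl group on N4 and the same alkyne, `[CH:7]#[C:2]c1ccco1`, as its partner. One thing changes: the group on N4. That group sits directly on an atom that gains a bond. N4-C2 forms, and N5-C7 forms in the same step. The new ring in the drawn product has five atoms. In that product the furyl group and the group on N4 sit on neighbouring ring atoms.

What would a forecaster make of this from the structures alone? The forecaster reasoned that the branched isopropyl group would press against the furyl ring as N4 bonds to C2. It expected the flat vinyl group to turn away from the furan. The forecaster argued that vinyl conjugation would make the azide a better acceptor toward the alkyne. It reasoned that part of this conjugation would be lost on the way to the transition state. It judged that the two gains for the vinyl member would outweigh that loss. It expected the vinyl member to have the lower barrier, and it guessed a size for the gap.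

Unless the sentence names something else, read every energy as electronic energy at ωB97M-V/def2-TZVP on geometries from B3LYP-D3(BJ)/def2-SVP in the gas phase and every barrier as measured from the separated molecules. Concerning the two barriers, the blind forecast that the vinyl member would have the lower barrier does not hold: the barrier in electronic energy above the separated molecules at ωB97M-V/def2-TZVP//B3LYP-D3(BJ)/def2-SVP in the gas phase for the isopropyl member, 18.3 kcal/mol, is lower than that for the vinyl member, 19.6 kcal/mol. The blind forecast of 1.5 kcal/mol for the gap by which the vinyl member would lie below the other, both barriers taken in electronic energy above the separated molecules at ωB97M-V/def2-TZVP//B3LYP-D3(BJ)/def2-SVP in the gas phase, came out 2.8 kcal/mol too large. Set side by side, the barrier in electronic energy above the separated molecules at ωB97M-V/def2-TZVP//B3LYP-D3(BJ)/def2-SVP in the gas phase of the isopropyl member lies 1.3 kcal/mol below that of the vinyl member.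

Now I look at each transition state, one bond at a time. Before I read them: the bond orders are of Wiberg's kind, in the IAO basis and the charges are IAO charges, at B3LYP-D3(BJ)/def2-SVP. The group stands on N4. My next bond is N4-C2, with N5-C7 beside it. N5-C7 at the transition state of the vinyl member, 2.09 Å, is shorter than N4-C2, 2.26 Å. I put the second azide next to it: N5-C7 at the transition state of the isopropyl member, 2.10 Å, is shorter than N4-C2, 2.26 Å. The two members are about the same in the N4-C2 distance, the N5-C7 distance and the charge on C7, all at the transition state.

How far has each bond come? N5-C7 and N4-C2 are about equally far along at the transition state of the vinyl member, and at the transition state of the isopropyl member, N5-C7 and N4-C2 are about equally far along. And where on the path do the two saddle points stand? The transition state is early in both members.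

Now the charges on the atoms that gain bonds. I begin with N4, the atom that carries the group. The charge on N4 at the transition state of the vinyl member, -0.17 e, is more positive than that at the transition state of the isopropyl member, -0.20 e. At the other end of the azide, the charge on N5 at the transition state of the isopropyl member, -0.17 e, is more negative than that at the transition state of the vinyl member, -0.14 e. On the alkyne side, the calculation places -0.02 e on C2 at the transition state of the vinyl member and -0.04 e on C2 at the transition state of the isopropyl member.

I follow the step to its end. The reaction energy in electronic energy between the separate, relaxed molecules of the two sides at ωB97M-V/def2-TZVP//B3LYP-D3(BJ)/def2-SVP in the gas phase for the isopropyl member, -75.0 kcal/mol, is lower than that for the vinyl member, -71.1 kcal/mol. One last pair of barriers remains: the barrier in electronic energy above the separated molecules at B3LYP-D3(BJ)/def2-SVP in the gas phase for the vinyl member, 12.8 kcal/mol, and that for the isopropyl member, 11.9 kcal/mol, are about the same.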